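Student: In `C[S@@:9](=[O:7])[C:5](C)(CCC(=O)C(F)(F)F)[CH3:2]>>C[S:9][OH:7].C[C:5](CCC(=O)C(F)(F)F)=[CH2:2]`, which bonds change, and how high is the barrier?

Tutor: The labels name the bonds to make and break: H2-O7 forms, H2-C2 breaks, C5-S9 breaks, and C2-C5 rises to a double bond. The step drawn here, read from left to right, is a sulfoxide syn elimination. Now take the reactant, a single molecule, piece by piece. It is a sulfoxide: S9 is a stereocentre as drawn, and it bears a methyl group, O7 through a double bond, and C5. C5 is a quaternary carbon that bears S9, a methyl group, C2 and a carbon chain. C2 is a second methyl group on C5, and H2 is one of its three hydrogens. The chain runs through two methylene groups to a ketone, whose carbonyl carbon carries a trifluoromethyl group. Read along the bonds, the reacting atoms run H2, C2, C5, S9, O7, and the hydrogen at one end passes to the oxygen at the other. Two molecules come out. In one, S9 bears its methyl group and a single bond to O7, and O7 bears the former H2: this is methanesulfenic acid. In the other, a new carbon-carbon double bond joins C5 to C2: C2 is now a methylene end, and C5 bears the methyl group and the chain.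

Both barriers start from the reactant at its lowest located minimum; B3LYP-D3(BJ)/def2-SVP is the level of geometries, harmonic frequencies and energies alike; the gas is ideal, 1 atm, 298.15 K; in this class one molecule passes through the saddle point. Zero-point energy, thermal enthalpy and entropy all change on the way up; the first two changes, and minus the temperature times the third, make the electronic barrier a free energy of activation. -3.8 kcal/mol: that is the correction of this step, whose barrier is 22.3 kcal/mol in electronic energy and 18.5 kcal/mol in free energy. Among 127 steps of this class the correction runs from -5.0 kcal/mol to -3.4 kcal/mol in four cases of five, with -4.1 kcal/mol as its median; the step told here lies inside that range. Taking 4.1 kcal/mol off the electronic barrier of each of these steps gave the one in free energy to within 0.9 kcal/mol in at least four cases in five: the margin to keep. Checked on this step itself: 18.2 kcal/mol from the rule, 18.5 kcal/mol from the calculation, a distance of 0.3 kcal/mol, inside the margin. B3LYP-D3(BJ)/def2-SVP puts this step's electronic barrier too low: on the same geometries ωB97M-V/def2-TZVP gives 34.6 kcal/mol.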